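`Fc1ccccc1/[N:4]=[CH:7]/[O:2][c:6]1ccccc1>>Fc1ccccc1[N:4]([CH:7]=[O:2])[c:6]1ccccc1`

`FC(F)/[N:4]=[CH:7]/[O:2][c:6]1ccccc1>>FC(F)[N:4]([CH:7]=[O:2])[c:6]1ccccc1`

The pair shown is made of two reactions of a single class: each time, from left to right as drawn, a Chapman rearrangement.

Both reactions share one core on the left-hand side: a phenyl ring joined through its ring carbon C6 to O2, with O2 joined to C7, and C7, which carries one hydrogen, joined by a double bond to N4. Each side of each reaction is a single molecule, and the two sides hold the same atoms, connected differently. On the right-hand side, N4 carries three single bonds, to C7, to C6 and to its substituent, and C7 is a carbonyl carbon with O2 as its oxygen. The new bond is C6-N4, absent from the left-hand side. The bond that is gone is C6-O2, so the phenyl ring is attached to N4 on the right-hand side. C7-N4 drops to a single bond, and O2-C7 rises to a double bond. The one group changed is the substituent on N4: a 2-fluorophenyl ring in the 2-fluorophenyl member, a difluoromethyl group in the difluoromethyl member. On both sides this group sits directly on N4, an atom whose bonds change. In the 2-fluorophenyl member it is attached through a ring carbon, with the fluorine on the neighbouring ring carbon, one atom further off; in the difluoromethyl member it is attached through a carbon bearing one hydrogen and two fluorines.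

Two reaction energies within 1.0 kcal/mol of each other are too close to call; otherwise the more negative one is named as the lower; the reaction energies compared are electronic ones, for the gas phase; the same structures, those optimised at B3LYP-D3(BJ)/def2-SVP, are used at both levels; both reaction energies are defined alike: the difference between the reactant and the product, each at its lowest located minimum, with the left-hand side subtracted.

For the reaction energy at B3LYP-D3(BJ)/def2-SVP the calculation returns -17.3 kcal/mol for the 2-fluorophenyl member and -19.1 kcal/mol for the difluoromethyl member; the two differ by 1.8 kcal/mol, with the difluoromethyl member the lower.

At ωB97M-V/def2-TZVP, -16.6 kcal/mol is computed as the reaction energy of the 2-fluorophenyl member, -17.7 kcal/mol as that of the difluoromethyl member: a difference of 1.1 kcal/mol, and the difluoromethyl member lies lower.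

On paper, the difluoromethyl member's reaction forwards and the 2-fluorophenyl member's backwards add up to an exchange, whose energy is the difluoromethyl member's reaction energy less the 2-fluorophenyl member's.

Between B3LYP-D3(BJ)/def2-SVP and ωB97M-V/def2-TZVP the shifts in reaction energy are +0.7 kcal/mol for the 2-fluorophenyl member, +1.4 kcal/mol for the difluoromethyl member: the difference goes from -1.8 kcal/mol to -1.1 kcal/mol, a change of 0.7 kcal/mol.

From 132 reactions of this class 178 pairs were formed and counted: signs aside, the median is 1.3 kcal/mol for a reaction energy's shift and 0.5 kcal/mol for a difference's change, and 0.9 kcal/mol bounds the change in eight pairs out of ten; for the 67 pairs that can be ranked at B3LYP-D3(BJ)/def2-SVP, the ranking at ωB97M-V/def2-TZVP is the same in 48, reversed in none and too close to call in 19; the pairs counted for the class include this pair.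

Looking ahead to the next pair of this class, the difference at B3LYP-D3(BJ)/def2-SVP serves as the estimate at ωB97M-V/def2-TZVP, to within 0.9 kcal/mol eight times out of ten; in 48 of the 67 ranked pairs the lower member stays the same; for a single reaction energy the median shift is 1.3 kcal/mol: at least twice a difference's 0.5 kcal/mol; agreement between the two settings is counted; the accuracy of either level is a separate matter.

For this pair the rule is off by 0.7 kcal/mol, a miss within the 0.9 kcal/mol that covers eight pairs in ten; at B3LYP-D3(BJ)/def2-SVP as at ωB97M-V/def2-TZVP, the lower reaction energy belongs to the difluoromethyl member.

How often such an estimate holds was counted on some computed cases of the class; for further cases it may hold less often.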